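Which bonds are gone and which are new, between which labelled atoms, in the step `C[Si](C)(C)[C:2]1=[CH:4][C:7](=O)[CH2:3]1>>C[Si](C)(C)[C:2]([CH:4]=[C:7]=O)=[CH2:3]`?

As drawn, from left to right, this step is an electrocyclic ring opening of a cyclobutenone to a vinylketene.

The trimethylsilyl group sits on C2, one end of the ring double bond, and a single hydrogen sits on C4, its other end. C7 is the carbonyl carbon and carries the oxygen. C3 is a methylene carbon with two hydrogens. The reactant `C[Si](C)(C)[C:2]1=[CH:4][C:7](=O)[CH2:3]1` is a cyclobutenone whose ring has four carbon atoms. The product `[CH2:3]=[C:2]([CH:4]=[C:7]=O)[Si](C)(C)C` is an open-chain vinylketene. C7-C3 breaks, the one bond gone on the product side, and no bond forms between atoms that were apart. C4-C2 drops to a single bond. C2-C3 rises to a double bond, and C3 becomes a methylene end. C7-C4 rises to a double bond, which gives C7 two double bonds, one to C4 and one to the oxygen, as the ketene carbon of the product.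

The class is one in which one molecule becomes another; a single level serves throughout, B3LYP-D3(BJ)/def2-SVP in the gas phase, for geometries and harmonic frequencies too; a reaction energy here is the product side's energy less the reactant side's, taken between the reactant and the product, each at its lowest located minimum. This step's reaction energy: -3.7 kcal/mol in electronic energy, -4.5 kcal/mol with zero-point energy; the correction is -0.8 kcal/mol. Zero-point energy is what vibrations hold even at absolute zero; as many molecules leave as entered, and what changes is how stiff the vibrations are. Leaving the class aside and counting all 14,077 computed steps in which one molecule becomes another, none larger than 26 non-hydrogen atoms, around a median of 0.0 kcal/mol, four in five of the corrections lie from -0.9 kcal/mol to +1.8 kcal/mol; without a class to go by, the estimate is the electronic reaction energy itself, give or take 1.8 kcal/mol. The 919 steps counted for this class have their median correction at -1.0 kcal/mol, and four in five of the corrections lie between -1.3 kcal/mol and -0.6 kcal/mol; this step's own correction lies inside that range. For a further step of the class: take 1.0 kcal/mol off its electronic reaction energy to obtain the one with zero-point energy; margin 0.4 kcal/mol (how far that range reaches from its median); neither margin says how accurate a reaction energy is at this level: each measures the spread of the correction. On this step the coarser rule adds nothing: -3.7 kcal/mol against -4.5 kcal/mol computed, 0.8 kcal/mol apart, inside the coarser rule's margin of 1.8 kcal/mol. Worked with the class's median, -3.7 kcal/mol less 1.0 kcal/mol comes to -4.7 kcal/mol, 0.2 kcal/mol from the computed -4.5 kcal/mol, inside the class's margin of 0.4 kcal/mol; the nearer estimate is the class's.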